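`CC/[CH:5]=[CH:9]/[O:4][CH2:1][CH:3]=[CH2:8]`

Notes to self on what "the barrier" means for this rearrangement. Bonds that have to be made and broken: C5-C8 forms and O4-C1 breaks. Around them the drawn structures shift: C9-O4 rises to a double bond, C1-C3 rises to a double bond, C5-C9 drops to a single bond, C3-C8 drops to a single bond. The whole thing written out is `CC/[CH:5]=[CH:9]/[O:4][CH2:1][CH:3]=[CH2:8]>>CC[C@@H:5]([CH2:8][CH:3]=[CH2:1])[CH:9]=[O:4]`.

Reading the reactant `CC/[CH:5]=[CH:9]/[O:4][CH2:1][CH:3]=[CH2:8]`: O4 links C9 on one side to C1 on the other. C5 is the end of the ethyl-bearing double bond, C8 is the terminal methylene of the allyl part. The product `[CH2:1]=[CH:3][CH2:8][C@@H:5]([CH:9]=[O:4])CC` carries an aldehyde at C9 and a stereocentre at C5. At the transition state the reacting atoms C1, C3, C8, C5, C9 and O4 form a ring of six atoms, a chair.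

Open questions. How high is the climb to that saddle point? From which starting point is it counted? What does each level give on the same geometries?

Convention for everything below: the level is ωB97M-V/def2-TZVP//B3LYP-D3(BJ)/def2-SVP in the gas phase and the energies are given in electronic energy, unless something else is named; a barrier is counted from the reactant at its lowest located minimum.

For the saddle point, the calculation finds a barrier in electronic energy above the reactant at its lowest located minimum at ωB97M-V/def2-TZVP//B3LYP-D3(BJ)/def2-SVP in the gas phase that comes to 32.1 kcal/mol.

Now the starting point of the count. There is one molecule here, yet the path's own reactant end is a minimum in its own right. Counted from there, the same saddle point has a barrier in electronic energy above the minimum at the reactant end of the path at ωB97M-V/def2-TZVP//B3LYP-D3(BJ)/def2-SVP in the gas phase that comes to 30.3 kcal/mol. Always note which zero goes with a quoted value.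

Now the level of theory, geometries kept fixed. Side by side, the barrier in electronic energy above the reactant at its lowest located minimum in the gas phase, always with the saddle point and the minima on both sides as optimised at B3LYP-D3(BJ)/def2-SVP, comes to 27.3 kcal/mol at B3LYP-D3(BJ)/def2-SVP, 32.1 kcal/mol at M06-2X/6-311+G(d,p), 30.0 kcal/mol at PBE0-D3(BJ)/def2-SVP and 32.1 kcal/mol at ωB97M-V/def2-TZVP.

Shifts against the geometry's own level come next. For the one functional, in electronic energy in the gas phase, the change from B3LYP-D3(BJ)/def2-SVP to M06-2X/6-311+G(d,p)//B3LYP-D3(BJ)/def2-SVP raises the barrier, counted from the reactant at its lowest located minimum, by 4.8 kcal/mol. For the other, in electronic energy in the gas phase, the change from B3LYP-D3(BJ)/def2-SVP to PBE0-D3(BJ)/def2-SVP//B3LYP-D3(BJ)/def2-SVP raises the barrier, counted from the reactant at its lowest located minimum, by 2.7 kcal/mol.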